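How far along its path does the saddle point of this step lie, how does that go with the reaction energy, and does this step go with its class?

The groups at the reacting atoms can be read straight from the reaction as drawn, `CCC(=O)c1cccc(-[n:3]2[n:1][n:6][c:2](C)[n:9]2)c1>>CCC(=O)c1cccc([N-:3][N+:9]#[C:2]C)c1.[N:1]#[N:6]`. A methyl group sits on C2, and a benzene ring sits on N3, joined to it by a single bond. That benzene ring also carries a propanoyl group, which makes the reactant an ethyl ketone as well as a tetrazole. The propanoyl group stands meta to the tetrazole: one ring carbon lies between the carbon that bears N3 and the carbon that bears the carbonyl group. N1, N6 and N9 carry no substituent. The step drawn here, read from left to right, is a loss of dinitrogen from a 2,5-disubstituted tetrazole to a nitrile imine.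

The tetrazole is a five-membered ring of four nitrogen atoms and one carbon atom. Going round it from the nitrogen that bears the benzene ring, the atoms run N3, N1, N6, C2, N9, and N9 is joined back to N3. N9 therefore stands between the two substituted ring atoms, and N1 and N6 lie on the other side of the ring.

Two bonds break in this step: C2-N6 breaks and N3-N1 breaks. These are the two ring bonds that tie N1 and N6 to the remaining ring atoms. No new bond forms between atoms that were apart, and the five-membered ring is lost. One molecule, `CCC(=O)c1cccc(-n2nnc(C)n2)c1`, gives two.

N1 and N6 leave as dinitrogen, `[N:1]#[N:6]`, and N1-N6 is drawn there as a triple bond. The other product, `C[C:2]#[N+:9][N-:3]c1cccc(C(=O)CC)c1`, is an open chain of three atoms. N3 stands at one end with the benzene ring and a formal negative charge. N9 stands in the middle with a formal positive charge, still bonded to N3. C2 stands at the other end with its methyl group, and C2-N9 is drawn there as a triple bond. The propanoyl group and the benzene ring are drawn alike on both sides of the arrow.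

How far have C2-N6 and N3-N1 come at the saddle point?

Energies are electronic, at B3LYP-D3(BJ)/def2-SVP in the gas phase, counted from the minimum at the reactant end of the path; how far a bond has come means the share made of its change in Wiberg bond order between the path's two ends. 38.2 kcal/mol is the barrier, +16.7 kcal/mol the reaction energy. At the saddle point C2-N6 measures 1.77 Å (bond order 0.54) and N3-N1 measures 2.18 Å (bond order 0.31). There the two breaking bonds have come 67% of their way on the mean; in its class, 215 steps computed alike, the median is 68% and eight of ten lie between 67% and 70%: this step lies at the lower edge of that span, within a point of its end. Up to a reaction energy of +18.9 kcal/mol, their median, these steps make up the less uphill half, with saddle points at a median of 68%; the other half at 68%: within a point of each other: in this class the two halves do not part; this step is of the less uphill half. Beside two other classes computed alike, from the most downhill on, each with its median reaction energy and the median of how far the bonds have come at its saddle points: 3,859 steps of the kind a Diels-Alder reaction: -34.9 kcal/mol, 35%; 33 steps of the kind a four-centre beta-elimination of a 2-substituted ethylsilane: -6.3 kcal/mol, 54%; this step's own class, 215 steps: +18.9 kcal/mol, 68%. Eight of ten or more of the steps of this step's class keep within 2 points of its median; allow for as much on a next step of the class.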